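`O=[C:5]=[CH:3]Cl.CC(C)(C)C[CH:6]=[O:1]>>CC(C)(C)C[C@H:6]1[C@@H:3](Cl)[C:5](=O)[O:1]1`

`O=[C:5]=[CH:3]F.CC(C)(C)C[CH:6]=[O:1]>>CC(C)(C)C[C@@H:6]1[C@H:3](F)[C:5](=O)[O:1]1`

Taken from left to right as drawn, the one reaction is a [2+2] cycloaddition of a ketene with a carbonyl compound to a beta-lactone and so is the other.

The single change between the two reactions is the halogen on C3: chlorine in the chloro member, fluorine in the fluoro member. On the left-hand side of each reaction stand two separate molecules. The chloro member has the ketene `O=[C:5]=[CH:3]Cl`, the fluoro member has the ketene `O=[C:5]=[CH:3]F`, and both have the aldehyde `CC(C)(C)C[CH:6]=[O:1]` as partner. In the ketene, C3 carries the halogen and one hydrogen and is double-bonded to C5; in the aldehyde, C6 is double-bonded to O1. On the right-hand side stands one molecule, with a four-membered ring of C3, C5, O1 and C6. Two bonds are new there, C3-C6 and C5-O1, and they join the two molecules of the left-hand side at both ends. C3-C5 drops to a single bond, and C6-O1 drops to a single bond; no bond is lost outright. The halogen sits directly on an atom whose bonds change: on the left-hand side on the terminal ketene carbon, on the right-hand side on the ring carbon between C5 and C6.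

Reaction energies are ranked with their signs, the more negative being the lower, and not ranked at 1.0 kcal/mol or less apart; the structures of reactants and products were optimised once, at B3LYP-D3(BJ)/def2-SVP, and both levels use them; gas phase and electronic energy are common to the four reaction energies; for both members the reaction energy is taken between the separate, relaxed molecules of the two sides, right-hand side less left-hand side. The reaction energies at M06-2X/def2-TZVP are -36.9 kcal/mol (the chloro member) and -43.8 kcal/mol (the fluoro member), so that the fluoro member lies 6.9 kcal/mol lower. At ωB97M-V/def2-TZVP, -38.5 kcal/mol is computed as the reaction energy of the chloro member, -45.1 kcal/mol as that of the fluoro member; the two differ by 6.6 kcal/mol, with the fluoro member the lower. The difference, the fluoro member's reaction energy less the chloro member's, is itself a reaction energy: that of a formal exchange, the fluoro member's reaction run forwards and the chloro member's run backwards. Between M06-2X/def2-TZVP and ωB97M-V/def2-TZVP the shifts in reaction energy are -1.6 kcal/mol for the chloro member, -1.3 kcal/mol for the fluoro member; the difference was -6.9 kcal/mol and becomes -6.6 kcal/mol: a change of 0.3 kcal/mol. From 357 reactions of this class 461 pairs were formed and counted: 0.3 kcal/mol is the median size of a difference's change, 1.6 kcal/mol that of a reaction energy's shift; in eight pairs out of ten the change is 0.5 kcal/mol or less; 388 pairs can be ranked at M06-2X/def2-TZVP, and at ωB97M-V/def2-TZVP the ranking is unchanged in 384, reversed in none and lost, as too close, in 4; this pair is part of that count. Given a further pair from this class, the difference at ωB97M-V/def2-TZVP can be put equal to the one at M06-2X/def2-TZVP, a rule that is off by 0.5 kcal/mol or less eight times out of ten; in 384 of the 388 ranked pairs the lower member stays the same; single reaction energies are shifted at least twice as much, 1.6 kcal/mol against 0.3 kcal/mol in the median; what is measured is the change of level, not the error of either level. This pair: a change of 0.3 kcal/mol in the difference, within the 0.5 kcal/mol that covers eight pairs in ten; the ranking is the same both times: the fluoro member lies lower at M06-2X/def2-TZVP and at ωB97M-V/def2-TZVP.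

How often such an estimate holds was counted on some computed cases of the class; for further cases it may hold less often.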